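`C/[N+:6]([CH2-:3])=[CH:9]/[C:1](C)=[O:8].C[C:2]#[C:10]C(F)F`

Can you find the two bonds to be made, C9-C2 and C3-C10, in this reaction: `C/[N+:6]([CH2-:3])=[CH:9]/[C:1](C)=[O:8].C[C:2]#[C:10]C(F)F>>C[N:6]1[CH2:3][C:10](C(F)F)=[C:2](C)[C@H:9]1[C:1](C)=[O:8]`? As drawn, from left to right, this step is a 1,3-dipolar cycloaddition of an azomethine ylide to an alkyne. And what has to be broken? As drawn, no bond breaks; C2-C10 drops from a triple to a double bond, and N6-C9 from a double to a single bond. Take the ylide, `[CH2-:3]/[N+:6](C)=[CH:9]\[C:1](C)=[O:8]`, and walk along its three reacting atoms. C3 is a methylene end with the formal negative charge. N6 bears the formal positive charge and a methyl group, and it is doubly bonded to C9. C9 carries one hydrogen and an acetyl group, with C1 as its carbonyl carbon and O8 as its oxygen. What does the alkyne bring? In `C[C:2]#[C:10]C(F)F`, C2 bears a methyl group and C10 a difluoromethyl group. Now look at what is new in the product, `C[C:1](=[O:8])[C@@H:9]1[C:2](C)=[C:10](C(F)F)[CH2:3][N:6]1C`. It has a five-membered ring of N6, C3, C10, C2 and C9, with a neutral nitrogen, and C9 has become a stereocentre. Counted from the complex of the two partners: electronic energies, gas phase, geometries from B3LYP-D3(BJ)/def2-SVP throughout. 12.9 kcal/mol at B3LYP-D3(BJ)/def2-SVP, 12.5 kcal/mol at ωB97M-V/def2-TZVP: this step's barrier moves by -0.4 kcal/mol between the two. The 37 steps of its class computed alike show +0.9 kcal/mol in the median for that change, eight of ten between -0.1 kcal/mol and +1.5 kcal/mol: this step lies under the lower end of that span. Here the allowance outweighs the class's median move, +0.9 kcal/mol; the class's median added to the barrier at B3LYP-D3(BJ)/def2-SVP estimates the barrier at ωB97M-V/def2-TZVP for a next step computed alike, 1.0 kcal/mol being the allowance: of the steps counted, eight of ten or more bear that out. Left as it stands, this step's 12.9 kcal/mol at B3LYP-D3(BJ)/def2-SVP lies 0.4 kcal/mol from its barrier at ωB97M-V/def2-TZVP; the sum with the median, 13.8 kcal/mol, is 1.3 kcal/mol off, outside the allowance; on this step the median added makes the miss larger, not smaller. This step is not among the 37 steps counted.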